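Start with what sits where on the two partners. In `C/[N+:1]([O-:7])=[CH:8]/c1ccc(F)cc1` the nitrogen N1 carries a methyl group and the oxygen O7, with a formal plus charge on N1 and a formal minus charge on O7. The carbon C8 is double-bonded to N1 and bears one hydrogen and a fluorophenyl ring, the fluorine standing para to C8. In `FC(F)C[C:6]#[CH:2]` the triple bond runs between C6 and C2. C2 is the bare end and carries only hydrogen, while C6 carries a difluoroethyl group: a methylene next to C6, with the two fluorines on the carbon beyond it.

The nitrone brings the ends C8 and O7, and the alkyne brings the ends C6 and C2. Each end of one partner has to meet an end of the other, and that allows two ways of lying across. One path is `C/[N+:1]([O-:7])=[CH:8]/c1ccc(F)cc1.FC(F)C[C:6]#[CH:2]>>C[N:1]1[O:7][CH:2]=[C:6](CC(F)F)[C@@H:8]1c1ccc(F)cc1`. Here C8-C6 and O7-C2 form, and the carbon with the difluoroethyl group ends up bonded to C8, which gives the name substituted carbon at carbon. The other path is `C/[N+:1]([O-:7])=[CH:8]/c1ccc(F)cc1.FC(F)C[C:6]#[CH:2]>>C[N:1]1[O:7][C:6](CC(F)F)=[CH:2][C@@H:8]1c1ccc(F)cc1`. Here C8-C2 and O7-C6 form, and the carbon with the difluoroethyl group ends up on O7, which gives the name substituted carbon at oxygen. Either way a ring of five atoms closes, C8-N1 drops to a single bond, and the triple bond C6-C2 ends as the ring double bond.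

The forecaster reasoned that the aryl ring on C8 and the methyl group on N1 would make C8 the end to keep clear of the difluoroethyl group. Bonding C8 to the bare end C2 would keep that group away from the aryl ring. The forecaster argued that the alkyne should behave as a plain monosubstituted one. It reasoned that the larger frontier coefficient should lie on C2 and that C2 should pair with C8. The forecaster expected that the substituted carbon at oxygen path would have the lower barrier. The forecaster judged that the difluoroethyl group would polarise the alkyne only weakly, and that this would hold the gap between the two barriers down.

Unless something else is named, barriers are counted from the separated molecules and given in electronic energy, in the gas phase, at ωB97M-V/def2-TZVP//B3LYP-D3(BJ)/def2-SVP. On the two barriers, the blind forecast that the substituted carbon at oxygen path would have the lower barrier holds: the barrier in electronic energy above the separated molecules at ωB97M-V/def2-TZVP//B3LYP-D3(BJ)/def2-SVP in the gas phase on the substituted carbon at oxygen path, 13.4 kcal/mol, is lower than that on the substituted carbon at carbon path, 14.7 kcal/mol. The blind forecast of 2.5 kcal/mol for the gap by which the substituted carbon at oxygen path would lie below the other, both barriers taken in electronic energy above the separated molecules at ωB97M-V/def2-TZVP//B3LYP-D3(BJ)/def2-SVP in the gas phase, came out 1.2 kcal/mol too large, which counts as a hit.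

In the calculation, the barrier in electronic energy above the separated molecules at ωB97M-V/def2-TZVP//B3LYP-D3(BJ)/def2-SVP in the gas phase of the substituted carbon at oxygen path lies 1.3 kcal/mol below that of the substituted carbon at carbon path. The substituted carbon at oxygen path is favoured over the substituted carbon at carbon path, of the paths computed.

Next, the two transition states, where the reacting atoms form a ring of five atoms on each path. The bond orders are of Wiberg's kind, in the IAO basis, at B3LYP-D3(BJ)/def2-SVP. The transition state is early in both paths.

Take the substituted carbon at carbon path, where the new bonds are C8-C6 and O7-C2: C8-C6 stands at 32% of its change in bond order at the transition state of the substituted carbon at carbon path, and O7-C2 stands at 34% of its change in bond order. At the transition state of the substituted carbon at carbon path, O7-C2 and C8-C6 are about equally far along. Turning to the substituted carbon at oxygen path, with C8-C2 and O7-C6 as its new bonds, C8-C2 stands at 36% of its change in bond order at the transition state of the substituted carbon at oxygen path, and O7-C6 stands at 29% of its change in bond order.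

Across the pair, the mean share of their change in bond order that the two forming bonds have made at the transition state of the substituted carbon at carbon path, 33%, and that at the transition state of the substituted carbon at oxygen path, 33%, are about the same. The evenness of the two new bonds comes next: the synchronicity at the transition state of the substituted carbon at oxygen path, 0.90, is smaller than that at the transition state of the substituted carbon at carbon path, 0.96.

Going on to the finished rings, the reaction energy in electronic energy between the separate, relaxed molecules of the two sides at ωB97M-V/def2-TZVP//B3LYP-D3(BJ)/def2-SVP in the gas phase on the substituted carbon at oxygen path, -48.6 kcal/mol, is lower than that on the substituted carbon at carbon path, -47.3 kcal/mol. Finally, at the level of the geometries, the barrier in electronic energy above the separated molecules at B3LYP-D3(BJ)/def2-SVP in the gas phase on the substituted carbon at carbon path, 9.3 kcal/mol, and that on the substituted carbon at oxygen path, 8.6 kcal/mol, are about the same.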